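Draw the step out, `C[C:1]1=[C:7](Br)[CH2:4][S:5](=O)(=O)[CH2:8]1>>C[C:1]([C:7](Br)=[CH2:4])=[CH2:8].O=[S:5]=O`, and the bonds that change are C4-S5, C8-S5, C4-C7, C1-C8 and C7-C1. The step drawn here, read from left to right, is a cheletropic loss of sulfur dioxide from a 3-sulfolene to a diene.

The starting material, `C[C:1]1=[C:7](Br)[CH2:4][S:5](=O)(=O)[CH2:8]1`, is a five-membered ring of one sulfur and four carbons. The sulfur, S5, carries two oxygens, each doubly bonded as drawn, and it is tied into the ring through two carbons, C4 and C8. Those two are methylene carbons: each has two hydrogens besides its two ring bonds. The other two ring carbons, C1 and C7, share the one carbon-carbon double bond of the ring. Going round from the sulfur, the order of atoms is S5, C4, C7, C1, C8, and back to S5. Each methylene carbon thus has one alkene carbon as its neighbour: C4 sits beside C7, and C8 sits beside C1.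

This ring bears two substituents, and both stand on the alkene carbons. C7 carries a bromine. C1 carries a methyl group. Neither C1 nor C7 has a hydrogen, and the two sides of the ring differ in what stands next to each methylene carbon: bromine on the C4 side, methyl on the C8 side.

Now the changes, bond by bond. C4-S5 breaks. C8-S5 breaks. The sulfur leaves with its two oxygens as sulfur dioxide, `O=[S:5]=O`, a molecule of three atoms with S5 in the middle. What stays behind is an open chain of four carbons, running C4, C7, C1, C8: the diene `[CH2:8]=[C:1](C)[C:7](=[CH2:4])Br`. C4-C7 rises to a double bond. C1-C8 rises to a double bond. C7-C1 drops to a single bond, and it becomes the link between those two double bonds.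

No hydrogen moves in the drawing: the methyl group and both methylene groups keep theirs. In the diene the bromine stays on C7 and the methyl group stays on C1, so the two inner carbons hold the substituents and the two ends, C4 and C8, are bare methylene groups. One molecule goes in and two come out, and every atom of the ring ends up in one of those two.

How far a bond has come means the share that it has made of its change in Wiberg bond order between the path's two ends; energies are electronic, at B3LYP-D3(BJ)/def2-SVP, in the gas phase, counted from the minimum at the reactant end of the path. This step's barrier is 21.7 kcal/mol and its reaction energy +3.0 kcal/mol. At the saddle point C4-S5 measures 2.23 Å (bond order 0.39) and C8-S5 measures 2.40 Å (bond order 0.30). At the saddle point the two breaking bonds have come 55% of their way on the mean; its class, 408 steps computed alike, has a median of 54%, with eight of ten from 50% to 58%: this step lies inside that span. Cut in two at their median reaction energy, +1.1 kcal/mol, these steps stand so: the half with the lower reaction energies has its saddle points at a median of 54%, the other half at 55%: within a point of each other: in this class the two halves do not part; this step is of the half with the higher reaction energies. Three classes, computed alike and ordered by their median reaction energies, each with that median and, behind it, the median of how far the bonds have come at its saddle points: 196 steps of the kind a retro-Diels-Alder loss of dinitrogen from the bicyclic adduct of an azine and an alkene: -35.2 kcal/mol, 39%; 434 steps of the kind a 1,3-dipolar cycloaddition of an azide to an alkene: -21.0 kcal/mol, 35%; this step's own class, 408 steps: +1.1 kcal/mol, 54%. On a next step of this step's class allow for 4 points to either side of the class's median: eight of ten or more of its steps lie within that. Oxidised sulfur needs a larger basis than def2-SVP. With the geometries unchanged, a better level, ωB97M-V/def2-TZVP, gives this step a barrier of 35.8 kcal/mol. For steps of this kind ωB97M-V/def2-TZVP puts the reaction energy about 13 kcal/mol higher than B3LYP-D3(BJ)/def2-SVP does, which would make it about +16 kcal/mol for this step. At ωB97M-V/def2-TZVP the median reaction energy for this step's class would be about +14 kcal/mol in place of +1.1 kcal/mol.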